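`COC(C)(C)[C:9]#[CH:3].C[S:2][OH:6]>>COC(C)(C)/[CH:9]=[CH:3]/[S@@:2](C)=[O:6]`

`CC(C)(c1cccc(Cl)c1)[C:9]#[CH:3].C[S:2][OH:6]>>CC(C)(c1cccc(Cl)c1)/[CH:9]=[CH:3]/[S@:2](C)=[O:6]`

The two reactions drawn here belong to one class: read from left to right, each is a syn addition of a sulfenic acid to an alkyne over five centres, giving the vinyl sulfoxide.

Same in both reactions: the partner is one sulfenic acid, with a methyl group and a hydroxyl group on sulfur S2, O6 being the hydroxyl oxygen and H6 its hydrogen. Same too is the alkyne end, a terminal triple bond C9-C3, with one hydrogen on C3. Two bonds form, C9-H6 and C3-S2, and one breaks, O6-H6. C9-C3, triple in the alkyne, is drawn double in the product. S2 keeps its methyl group, and O6, now without a hydrogen, is drawn double-bonded to S2.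

C9 is also bonded to a carbon with two methyl groups, in both reactions. This dimethyl carbon takes part in none of the bonds that form or break. The one group that differs sits on it. In the methoxy member it is a methoxy group, joined through its oxygen. In the 3-chlorophenyl member it is a benzene ring, joined through a ring carbon, with chlorine meta to that carbon. The group stands next to a reacting atom, C9, and on no atom that gains or loses a bond. Each product is a vinyl sulfoxide, drawn with S2 and the dimethyl carbon on opposite sides of the double bond.

Each structure is optimised at B3LYP-D3(BJ)/def2-SVP, and the harmonic frequencies are computed on it at the same level; a gap is called only where it is larger than 1.0 kcal/mol; the two barriers have the same kind of zero: the separated molecules; the barriers are given at B3LYP-D3(BJ)/def2-SVP, in the gas phase, all of them; a free energy here means 298.15 K and an ideal gas at 1 atm for every molecule; from two separated molecules a barrier in free energy also counts the free motion that is lost when the two move as one at the saddle point, which the electronic energy leaves out.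

For the methoxy member the barrier in electronic energy is 7.6 kcal/mol, for the 3-chlorophenyl member it is 8.5 kcal/mol; with 0.9 kcal/mol between the two, the barriers are too close to call.

In free energy the barrier is 18.3 kcal/mol for the methoxy member and 19.4 kcal/mol for the 3-chlorophenyl member; between the two lies a gap of 1.1 kcal/mol, the methoxy member being the lower.

Going from electronic energy to free energy, the barrier of the methoxy member moves by +10.7 kcal/mol, that of the 3-chlorophenyl member by +10.9 kcal/mol; the gap between the two, counted as the 3-chlorophenyl member's barrier less the methoxy member's, changes from +0.9 kcal/mol to +1.1 kcal/mol, by 0.2 kcal/mol.

Among 274 counted pairs that 197 reactions of the class form, a barrier's move has a median size of 10.3 kcal/mol, a gap's move one of 0.3 kcal/mol, and eight of ten gaps move by no more than 0.7 kcal/mol; 119 of the pairs have a gap that is called in electronic energy: in free energy the order is kept in 101 of these, turned round in none and too close to call in 18; this pair is one of those counted.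

If a further pair of this class is in question, take the gap in electronic energy as the estimate of the gap in free energy, usually to within 0.7 kcal/mol; against a gap's 0.3 kcal/mol, a barrier's own median move is 10.3 kcal/mol: twice as much or more; none of these numbers says how accurate the harmonic treatment is.

This pair's gap moves by 0.2 kcal/mol, within the allowance of 0.7 kcal/mol; and an order that cannot be called in electronic energy is called in free energy: the lower barrier is the methoxy member's.

How often such an estimate holds was counted on some computed cases of the class; for further cases it may hold less often.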